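The bonds to be made and broken are read off the labels of `C=[C:8](C)[C:4](=O)/[N:9]=[CH:5]\[NH2:3]>>C=[C:8](C)[C@@H:5]([N:9]=[C:4]=O)[NH2:3]`. The bonds that change in this step: a carbon-carbon bond forms, a carbon-carbon bond breaks, a carbon-nitrogen single bond becomes a double bond and a carbon-nitrogen double bond becomes a single bond; the members of its class, steps that start from one molecule, drawn from two public data sets and recomputed here, share this pattern. For the class it counts which bonds change and which of them share an atom, nothing else in the molecule; no member has more than 10 non-hydrogen atoms.

The reactant is an open-chain acylated formamidine with eight non-hydrogen atoms. C4 is a carbonyl carbon: it bears the oxygen, a single bond to N9 and a single bond to C8. C8 is an alkene carbon that carries a methyl group and a double bond to a terminal methylene carbon. N9 is joined by a double bond to C5, a carbon that bears one hydrogen and the amino nitrogen N3. The chain from C8 to C5 runs through C4 and N9, and the reactant has no bond between these two end atoms. Neither molecule contains a ring as drawn. In this step the C4-C8 bond breaks and the new C8-C5 bond closes the link between the alkene carbon and the former amidine carbon. The C4-N9 bond rises to a double bond, and the C5-N9 bond drops to a single bond. The product is an isocyanate and an isomer of the reactant: C4 now bears double bonds to N9 and to the oxygen, and C5 is a stereocentre bearing C8, N9, N3 and hydrogen. At the saddle point C8, C4, N9 and C5 form a ring of four atoms, and N3 lies outside it.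

The two barriers are taken from the minimum at the reactant end of the path; one level serves throughout, B3LYP-D3(BJ)/def2-SVP, for geometries and harmonic frequencies too; free energies are for an ideal gas at 1 atm, 298.15 K; in this class one molecule passes through the saddle point. From electronic to Gibbs free energy a barrier adds three changes: zero-point energy, thermal enthalpy, and entropy times minus the temperature. This step has an electronic barrier of 69.3 kcal/mol; in free energy it stands at 67.4 kcal/mol: a correction of -1.9 kcal/mol. -2.2 kcal/mol is the median correction over 139 of the class's steps, and -4.0 kcal/mol to -0.6 kcal/mol holds four in five of them; the step told here lies inside that range. With 2.2 kcal/mol taken off, the electronic barrier met the barrier in free energy within 1.8 kcal/mol in at least four of five counted steps; the same serves for a further step of the class. Here: 67.1 kcal/mol with the median correction, 67.4 kcal/mol by the calculation: 0.3 kcal/mol apart, inside the margin.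

How often such an estimate holds was counted on some computed cases of the class; for further cases it may hold less often.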